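On seeing `COc1ccc([NH2+:4][BH3-:5])cc1.O=[C:6]=[O:1]>>COc1ccc([NH:4][BH2:5])cc1.O=[CH:6][OH:1]`, the forecaster pictured one cyclic move in which H5 would go from boron to carbon C6 while H4 would go from nitrogen to oxygen O1.

The step drawn here, read from left to right, is a transfer of two hydrogens from an amine borane to carbon dioxide. Partner A is `[BH3-:5][NH2+:4]c1ccc(OC)cc1`, which bears H4, N4, B5 and H5, and partner B is `O=[C:6]=[O:1]`, which bears O1 and C6.

Read the drawing before anything else. The nitrogen of partner A carries the aryl ring, two hydrogens and the boron, and the boron carries three hydrogens. The ring has a methoxy group para to the nitrogen. The nitrogen is drawn with a plus charge and the boron with a minus charge. Partner B is one carbon with two double bonds to oxygen. Two bonds form, H4-O1 and H5-C6, and two break, H4-N4 and B5-H5. C6-O1 drops to a single bond. On the right of the drawing, boron keeps two hydrogens and nitrogen keeps one.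

The forecaster reasoned that the aryl ring on nitrogen would pull density off the ammonium centre and drain the borane of hydride character. It reasoned that the para methoxy group would push some density back through the ring and offset only part of that drain. Carbon dioxide was thought to be a weak hydride acceptor because it would have to bend and give up its linear form. The forecaster inferred a barrier above that of a simple parent amine borane because the aryl group should weaken the hydride. At the saddle point the boron-hydrogen bond should be stretched beyond its normal length and stay unbroken. The forming carbon-hydrogen bond should still be long. The forecaster judged that these two bonds would be roughly equally far along. Both reacting bonds should stand near the middle of their change, and that would put the transition state at the centre of the path.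

Now to the calculation, starting with the orbitals of the two molecules on their own. Partner A offers the HOMO of partner A at -6.4 eV at B3LYP-D3(BJ)/def2-SVP, and partner B offers the LUMO of partner B at 0.8 eV at B3LYP-D3(BJ)/def2-SVP. The gap from the HOMO of partner B to the LUMO of partner A at B3LYP-D3(BJ)/def2-SVP, 9.4 eV, is larger than the gap from the HOMO of partner A to the LUMO of partner B at B3LYP-D3(BJ)/def2-SVP, 7.2 eV.

Next comes the question a chemist asks of any step: what does it cost? The level is ωB97M-V/def2-TZVP//B3LYP-D3(BJ)/def2-SVP in the gas phase and the energies are given in electronic energy, unless something else is named; a barrier is counted from the complex of the two partners. Each molecule has to change shape to reach the transition state, and the bill for that comes next. The electronic distortion energy of partner A at B3LYP-D3(BJ)/def2-SVP in the gas phase, 40.6 kcal/mol, is larger than that of partner B, 39.0 kcal/mol. Against both bills stands an electronic interaction energy of -65.9 kcal/mol between the two distorted partners at the transition state at B3LYP-D3(BJ)/def2-SVP in the gas phase. The 40.6 kcal/mol of electronic energy to distort partner A, the 39.0 kcal/mol of electronic energy to distort partner B and the electronic interaction energy of -65.9 kcal/mol between them add up to the barrier of 13.7 kcal/mol in electronic energy above the separated molecules at B3LYP-D3(BJ)/def2-SVP in the gas phase. For the step itself, the calculation gives a barrier in electronic energy above the complex of the two partners at ωB97M-V/def2-TZVP//B3LYP-D3(BJ)/def2-SVP in the gas phase that comes to 26.9 kcal/mol. The blind forecast of 27.0 kcal/mol for the barrier in electronic energy above the complex of the two partners at ωB97M-V/def2-TZVP//B3LYP-D3(BJ)/def2-SVP in the gas phase was 0.1 kcal/mol too high, which counts as a hit. For the balance of the whole step, the computed figure is a -0.2 kcal/mol reaction energy in electronic energy between the minima at the two ends of the path at ωB97M-V/def2-TZVP//B3LYP-D3(BJ)/def2-SVP in the gas phase.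

Then the shape of the saddle point, the structure worth drawing on the board. The boron side of the move has B5-H5 measuring 1.22 Å at the reactant end of the path, and then B5-H5 measuring 1.50 Å at the transition state. The forecast of 1.38 Å for B5-H5 was 0.12 Å too short. On the carbon side the path ends with H5-C6 measuring 1.12 Å at the product end of the path, and the optimised saddle point has H5-C6 measuring 1.25 Å at the transition state. The forecast of 1.46 Å for H5-C6 was 0.21 Å too long. Hydrogen H4 sits between nitrogen and oxygen, with H4-N4 measuring 1.24 Å and H4-O1 measuring 1.26 Å.

Lengths alone leave open how far each bond has come, and bond orders speak to that. Bond orders are Wiberg bond orders in the IAO basis and charges are IAO charges, at B3LYP-D3(BJ)/def2-SVP. The bond order of H4-N4 at the transition state, 0.48, is larger than that of B5-H5, 0.35, and the bond order of H4-O1 at the transition state, 0.39, is smaller than that of H5-C6, 0.57. Charge crosses between the two molecules: partner A has given up 0.36 e of charge at the transition state, and partner B has taken up 0.36 e of charge at the transition state. For the hydrogen that starts on boron, B5-H5 has covered 64% of the way to its product bond order at the transition state, and H5-C6 has covered 64% of the way to its product bond order. For the hydrogen that starts on nitrogen, H4-N4 has covered 46% of the way to its product bond order, and H4-O1 has covered 46% of the way to its product bond order. Along the path the bonds change in one stage. On average the four forming and breaking bonds stand at 55% of their change in bond order at the transition state. The blind forecast that the transition state would be central holds: the saddle point is central.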